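I start with what is drawn: `C1C[C:4]([CH3:6])=[C:5]([C:1](C2OCCO2)=[O:2])C1>>C1C[C:4](=[CH2:6])/[C:5](=[C:1](/C2OCCO2)[OH:2])C1`. C6 is a methyl carbon and it sits on C4. C4 carries a double bond to C5. C5 carries the carbonyl carbon C1. C1 holds O2 and also a dioxolane ring. C4 and C5 both belong to a carbocycle. That carbocycle has five members. H6 is one of the methyl hydrogens on C6. It is the atom that moves. H6-C6 breaks. H6-O2 forms. C6-C4 rises to a double bond and C5-C1 rises to a double bond. C4-C5 drops to a single bond and C1-O2 drops to a single bond. That is the drawn change, and I take it as fixed.

As drawn, from left to right, this step is a [1,5] sigmatropic shift of hydrogen from a methyl group, cis to the carbonyl group, to the oxygen of an enone or enal, giving a dienol.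

Before any number, I set down what the structures would lead one to expect. The forecaster reasoned that this step runs in the keto-to-enol direction. The forecaster reasoned that the product should therefore lie much higher in energy than the reactant. The forecaster concluded that the transition state should be late. The forecaster argued that H6 would have to give up a strong carbon-hydrogen bond, and that such a shift would be costly. It guessed a figure for the barrier from that cost. The forecaster pictured a single smooth stage. It expected H6-C6 to start changing slightly before H6-O2.

Now I turn to the calculation. Unless something else is named, barriers are counted from the minimum at the reactant end of the path and given in electronic energy, in the gas phase, at B3LYP-D3(BJ)/def2-SVP. The bond orders are of Wiberg's kind, in the IAO basis.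

Where does the transition state lie? 41% of the stretch of the path in which the bonds change lies before the transition state. As for its character, the blind forecast that the transition state would be late does not hold: judged by how far the bond changes have come at the transition state, 54% on average (under 40% early, over 60% late), the transition state is central; the per cent of the stretch says where it lies on the way, which is another measure.

Next I look at H6 between C6 and O2: 41% of the way along the stretch of the path in which the bonds change, the electronic energy at B3LYP-D3(BJ)/def2-SVP in the gas phase lies 29.1 kcal/mol above the minimum at the reactant end of the path; H6-O2 measures 1.24 Å (bond order 0.43), H6-C6 measures 1.41 Å (0.42).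

Do the two bonds at H6 change together or one after the other? At the transition state, H6-C6 and H6-O2 are about equally far along. H6-C6 is half changed at 39% of the stretch of the path in which the bonds change. H6-O2 is half changed at 41% of that stretch. On the sequence, the blind forecast that H6-C6 would change before H6-O2 along the path stays open: the calculation does not settle it.

Does the path break into stages? The forecast that the path would run in one stage holds: the path runs in one stage.

How high is the barrier? The climb comes out as a 31.9 kcal/mol barrier above the minimum at the reactant end of the path, in electronic energy at ωB97M-V/def2-TZVP//B3LYP-D3(BJ)/def2-SVP in the gas phase. On the path's own footing it is a 29.1 kcal/mol barrier above the minimum at the reactant end of the path, in electronic energy at B3LYP-D3(BJ)/def2-SVP in the gas phase. The blind forecast of 38.0 kcal/mol for the barrier in electronic energy above the minimum at the reactant end of the path at B3LYP-D3(BJ)/def2-SVP in the gas phase was 8.9 kcal/mol too high.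

I follow H6-C6 and H6-O2 on along the path: 94% of the way along the stretch of the path in which the bonds change, the electronic energy at B3LYP-D3(BJ)/def2-SVP in the gas phase lies 17.3 kcal/mol above the minimum at the reactant end of the path; H6-O2 measures 0.98 Å (bond order 0.77), H6-C6 measures 1.90 Å (0.07).

The path goes on beyond the point at 94% of that stretch: the energy there is still 4.3 kcal/mol above the minimum at the product end of the path. The calculation gives a reaction energy that comes to 13.0 kcal/mol between the minima at the two ends of the path, in electronic energy at B3LYP-D3(BJ)/def2-SVP in the gas phase.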